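The bonds at silicon come first in `C[SiH:1](C)[CH2:9]/[CH:2]=[CH:7]/C1OCCO1>>C[SiH:1](C)[C@H:7](C1OCCO1)[CH:2]=[CH2:9]`. Si1-C7 forms. Si1-C9 breaks. The step drawn here, read from left to right, is a 1,3-silyl shift of an allylsilane.

The starting molecule has a short chain of three carbons with silicon at one end. Si1 carries two methyl groups and one hydrogen, and its fourth bond goes to C9, a methylene carbon with two hydrogens. C9 is joined to C2, and C2 is joined to C7 by a double bond drawn trans. C2 carries one hydrogen and stands in the middle of the chain; no bond from silicon reaches it on either side of the arrow. C7 also carries one hydrogen, and its remaining bond goes to the acetal carbon of a five-membered ring. That ring is made of the acetal carbon, two oxygens and two methylene carbons. No bond in it changes, and the two methyl groups and the hydrogen on Si1 stay as drawn.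

Two carbon-carbon bonds change their order in the same step as the silicon bonds. C9-C2 rises to a double bond and C2-C7 drops to a single bond.

The product has a vinyl group, ending in C9 as a terminal methylene. C7 now bears four different groups: Si1, C2, the acetal carbon and its hydrogen. It is drawn with a defined configuration, a stereocentre that the starting molecule does not have.

Barriers from the reactant at its lowest located minimum, in electronic energy, in the gas phase, on geometries optimised at B3LYP-D3(BJ)/def2-SVP. Between B3LYP/def2-SVP and B3LYP-D3(BJ)/def2-SVP this step's barrier moves by -0.9 kcal/mol: from 51.2 kcal/mol to 50.3 kcal/mol. Eight of ten of the 138 steps of its class computed alike show a move between -2.6 kcal/mol and -0.4 kcal/mol, with a median of -1.6 kcal/mol: this step lies inside that span. A next step of this class computed alike: its barrier at B3LYP/def2-SVP plus the class's median, give or take 1.2 kcal/mol, is what to expect at B3LYP-D3(BJ)/def2-SVP: it held in eight of ten or more of these steps. On this step itself 51.2 kcal/mol with the median added gives 49.6 kcal/mol, 0.7 kcal/mol from the 50.3 kcal/mol at B3LYP-D3(BJ)/def2-SVP: within that allowance; taken as it is, the barrier at B3LYP/def2-SVP misses that at B3LYP-D3(BJ)/def2-SVP by 0.9 kcal/mol; this step is one of the 138 steps counted.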